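On both sides of the step the same framework stands: the isoxazole ring, the stereocentre, the amide link and the pyrrole ring keep their places and their handedness in `Cc1cc([C@@H](C)NC(=O)c2[nH][cH:8][c:6](-[c:1]3[c:3]4[cH:7]cc(C(F)(F)F)cc4[nH][n:4]3)[c:9]2[CH3:2])no1`. No bond forms or breaks: this is a turn around the bond between two aromatic rings, through the flat form. Read along the chain, the drawing begins with an isoxazole ring carrying a methyl group. A stereocentre bearing its own methyl group joins that ring to the nitrogen of a secondary amide. The amide carbonyl carbon is bonded to the pyrrole ring, beside a ring nitrogen that carries a hydrogen. At C6 the pyrrole ring holds an indazole through the single bond C1-C6, and the benzene part of the indazole carries a trifluoromethyl group. The motion is a rotation of the indazole against the pyrrole ring about that bond, while the amide arm and the isoxazole act as spectators. Behind the energies and geometries stands OrbMol v2, a neural network potential. Next to the axis, C3 belongs to a fused ring, N4 is bare, C9 bears a methyl group and C8 bears a hydrogen. Going through the plane brings C3 past C8 and N4 past C9. The drawing leaves the shape open. How far does the indazole stand out of the pyrrole plane before the turn? Does the bond C1-C6 alter during the passage? Does the angle at C6 open at the saddle point? Which contacts tighten on each edge? What energy does the passage demand, and do start and end lie level? The twist about C1-C6 runs from about 35° before the turn to 0° in the transition structure and to about 35° after the turn. The torsion C3-C1-C6-C9 measures 180° in the transition structure. C1-C6 is 1.46 Å at all three points. Before the turn the angle C1-C6-C9 is 128°, at the saddle point 129°, after the turn 128°. Where C3 passes C8, H7···H8 closes to 2.00 Å at the saddle. Where N4 passes C9, the nearest approach is N4···H2 at 2.28 Å. The potential imitates ωB97M-V/def2-TZVPD. With the geometry of the passage set out, the energies remain. Gas-phase electronic energy is meant, counted from the starting minimum. The turn requires a climb of 1.6 kcal/mol to the saddle point. The barrier belongs to one starting conformer. The end lies at 0.0 kcal/mol against the start, which counts as level. The passage with C3 facing C9 was not computed.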